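Which bonds have to be made and broken between the labelled atoms of `CC(=O)N[C:1](/[CH:8]=[CH:5]\[CH:7]=[CH2:3])=[CH2:2]>>CC(=O)N[C:1]1=[CH:8][CH:5]=[CH:7][CH2:3][CH2:2]1`? As drawn, from left to right, this step is a 6 pi electrocyclic ring closure. The one new bond is C3-C2, and no bond breaks outright as drawn. What else changes? C3-C7 drops to a single bond, C5-C8 drops to a single bond and C1-C2 drops to a single bond, while C7-C5 rises to a double bond and C8-C1 rises to a double bond. Now look at the reactant, `[CH2:3]=[CH:7]/[CH:5]=[CH:8]\[C:1](=[CH2:2])NC(C)=O`. It is an open chain of six carbons, and you can walk it by label: C2, C1, C8, C5, C7, C3. Three double bonds sit along that chain, C1-C2, C5-C8 and C3-C7, joined by the single bonds C8-C1 and C7-C5. Both ends of the chain are methylene groups, C2 and C3, each with two hydrogens and no other substituent. What sits at the reacting atoms beyond that? C1 carries the one substituent of the chain: a nitrogen that bears a hydrogen and an acetyl group. C8, C5 and C7 each bear one hydrogen. The slash marks of the drawing set C1 and C7 cis across the C5-C8 double bond. None of the changing bonds touches the nitrogen or the acetyl group. And the product, `CC(=O)N[C:1]1=[CH:8][CH:5]=[CH:7][CH2:3][CH2:2]1`? It holds a six-membered ring of C1, C8, C5, C7, C3 and C2, with C2 and C3 now methylene members joined to each other, and C1 still bearing the nitrogen. Geometries from B3LYP-D3(BJ)/def2-SVP; on them electronic energies in the gas phase, barriers from the reactant at its lowest located minimum. At B3LYP-D3(BJ)/def2-SVP this step's barrier is 25.0 kcal/mol, at ωB97M-V/def2-TZVP 27.1 kcal/mol: a move by +2.1 kcal/mol. Of its class 171 steps are computed alike: for them that move has a median of +1.8 kcal/mol, and eight of ten lie between +1.0 kcal/mol and +3.1 kcal/mol: this step lies inside that span. A next step of this class computed alike: its barrier at B3LYP-D3(BJ)/def2-SVP plus the class's median, give or take 1.3 kcal/mol, is what to expect at ωB97M-V/def2-TZVP: it held in eight of ten or more of these steps. For this step the sum is 26.8 kcal/mol and the barrier at ωB97M-V/def2-TZVP 27.1 kcal/mol: 0.3 kcal/mol apart, within the allowance.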